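Notes to self: one epoxidation, two peracids. Start with the drawing, `C[C:5](CC#N)=[CH2:7].Fc1c(F)c(F)c([C:9](=[O:4])[O:8][OH:3])c(F)c1F>>C[C@@:5]1(CC#N)[CH2:7][O:3]1.Fc1c(F)c(F)c([C:9]([OH:4])=[O:8])c(F)c1F`. The alkene `[CH2:7]=[C:5](C)CC#N` is the same in both reactions. C5 carries a methyl group and a cyanomethyl group, C7 is a bare methylene end, and the two share the double bond. In the peracid, C9 carries the ring, the carbonyl oxygen O4 and O8, and O8 is bonded to O3, which holds H3. As drawn, C7-O3, C5-O3 and H3-O4 form, while O3-H3 and O3-O8 break. The one change is the ring on C9: pentafluorophenyl in `[O:4]=[C:9]([O:8][OH:3])c1c(F)c(F)c(F)c(F)c1F`, 4-chlorophenyl in `[O:4]=[C:9]([O:8][OH:3])c1ccc(Cl)cc1`. C9 is at neither end of any of those bonds; O4 and O8, both bonded to it, are. So the ring stands one atom back from two reacting oxygens.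

From the structures the forecaster reasoned that pull on the ring would make the peracid a stronger electrophile. It thought five fluorines would pull more strongly than a single chlorine. It expected the pentafluorophenyl member to have the lower barrier, and it guessed a size for the gap.

For the energies, here the level is ωB97M-V/def2-TZVP//B3LYP-D3(BJ)/def2-SVP in the gas phase, energies are told in electronic energy and a barrier is measured from the separated molecules, save where something else is named. The blind forecast that the pentafluorophenyl member would have the lower barrier holds: the barrier in electronic energy above the separated molecules at ωB97M-V/def2-TZVP//B3LYP-D3(BJ)/def2-SVP in the gas phase for the 4-chlorophenyl member, 22.4 kcal/mol, is higher than that for the pentafluorophenyl member, 20.4 kcal/mol. As for the size, the blind forecast of 2.5 kcal/mol for the gap by which the pentafluorophenyl member would lie below the other, both barriers taken in electronic energy above the separated molecules at ωB97M-V/def2-TZVP//B3LYP-D3(BJ)/def2-SVP in the gas phase, came out 0.5 kcal/mol too large, which counts as a hit. Member against member, the barrier in electronic energy above the separated molecules at ωB97M-V/def2-TZVP//B3LYP-D3(BJ)/def2-SVP in the gas phase of the pentafluorophenyl member lies 2.0 kcal/mol below that of the 4-chlorophenyl member.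

Now the transition states, and a note for reading them: by bond order is meant the Wiberg bond order in the IAO basis, at B3LYP-D3(BJ)/def2-SVP. Start at O4, the oxygen on C9 that takes H3: H3-O4 at the transition state of the 4-chlorophenyl member, 1.58 Å, is shorter than that bond at the transition state of the pentafluorophenyl member, 1.64 Å. Then C5-O3, at the substituted alkene carbon: C5-O3 at the transition state of the pentafluorophenyl member, 2.12 Å, is longer than that bond at the transition state of the 4-chlorophenyl member, 2.07 Å. For the whole set of distances, the 4-chlorophenyl saddle point has 2.07 Å for C7-O3 and 2.07 Å for C5-O3 and 1.58 Å for H3-O4 and 1.02 Å for O3-H3 and 1.84 Å for O3-O8 at the transition state of the 4-chlorophenyl member. The pentafluorophenyl saddle point has 2.07 Å for C7-O3 and 2.12 Å for C5-O3 and 1.64 Å for H3-O4 and 1.01 Å for O3-H3 and 1.83 Å for O3-O8 at the transition state of the pentafluorophenyl member. The two members are about the same in the C7-O3 distance, the O3-H3 distance, the O3-O8 distance, the share of its change in bond order that C7-O3 has made, the share of its change in bond order that C5-O3 has made, the share of its change in bond order that H3-O4 has made, the share of its change in bond order that O3-H3 has made and the share of its change in bond order that O3-O8 has made, all at the transition state.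

Then the two bonds to O3, one saddle point at a time: C7-O3 at the transition state of the 4-chlorophenyl member, 2.07 Å, and C5-O3, 2.07 Å, are about the same, and C5-O3 at the transition state of the pentafluorophenyl member, 2.12 Å, is longer than C7-O3, 2.07 Å. Progress inside each member comes next. At the transition state of the 4-chlorophenyl member, C7-O3 and C5-O3 are about equally far along, and at the transition state of the 4-chlorophenyl member, O3-O8 is further along than H3-O4. At the transition state of the 4-chlorophenyl member, O3-O8 is further along than O3-H3. Same questions for the fluorinated ring: at the transition state of the pentafluorophenyl member, H3-O4 is less advanced than C7-O3, and at the transition state of the pentafluorophenyl member, O3-H3 is less advanced than O3-O8. On position along the path, the transition state is early in both members.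

Where the step ends: the reaction energy in electronic energy between the separate, relaxed molecules of the two sides at ωB97M-V/def2-TZVP//B3LYP-D3(BJ)/def2-SVP in the gas phase for the 4-chlorophenyl member, -51.9 kcal/mol, and that for the pentafluorophenyl member, -52.4 kcal/mol, are about the same. One last entry for later use: the barrier in electronic energy above the separated molecules at B3LYP-D3(BJ)/def2-SVP in the gas phase for the pentafluorophenyl member, 9.7 kcal/mol, is lower than that for the 4-chlorophenyl member, 11.4 kcal/mol.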